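The forecaster could see the drawing of the step and the list of bonds that change, and it could see no number from the calculation. The drawing is `Clc1ccc[n:2]c1.C[C:8](=[O:4])[O:3][OH:6]>>Clc1ccc[n+:2]([O-:6])c1.C[C:8]([OH:4])=[O:3]`. The step drawn here, read from left to right, is an oxidation of a pyridine at nitrogen to its N-oxide by a peracid. Partner A is `Clc1ccc[n:2]c1`, which bears N2, and partner B is `C[C:8](=[O:4])[O:3][OH:6]`, which bears O3, O4, O6, C8 and H6.

Read it the way you read any scheme before setting up a reaction. Partner A is a pyridine ring that carries a chlorine, and N2 carries no hydrogen. Partner B has a methyl group on C8. C8 also holds O4 by a double bond and O3 by a single bond. O3 is joined to O6, and O6 carries H6. On the right-hand side, N2 holds O6, with a positive formal charge on N2 and a negative one on O6. C8 now holds O3 by a double bond and O4 by a single bond, and the former H6 is bonded to O4. So N2-O6 forms and H6-O4 forms, and O6-H6 breaks and O6-O3 breaks. O3-C8 rises to a double bond and C8-O4 drops to a single bond.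

The forecaster reasoned that the lone pair on N2 would attack O6 along the line of the weak O6-O3 bond. It reasoned that H6 would pass from O6 to O4 in the same event. The forecaster thought that the chlorine would lower the energy of the lone pair and make the ring a poorer nucleophile than plain pyridine. It argued that the methyl on C8 would slightly weaken the peracid as an oxidant. The forecaster concluded that both effects should nudge the barrier up, but that it should stay in the range it assumed for heteroatom oxidations by peracids. The forecaster pictured N2 still fairly far from O6, with O6-O3 stretched and unbroken. It expected H6 to stay mostly on O6, with the proton transfer trailing. Since the bond to nitrogen should still be long and O6-O3 should already be well stretched, the forecaster judged the transition state to be central.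

Now the height of the climb. The level is PBE0-D3(BJ)/def2-TZVP//B3LYP-D3(BJ)/def2-SVP in the gas phase and the energies are given in electronic energy, unless something else is named; a barrier is counted from the separated molecules. With the saddle point and the minima on both sides kept as optimised at B3LYP-D3(BJ)/def2-SVP, the barrier in electronic energy above the separated molecules in the gas phase comes to 14.3 kcal/mol at B3LYP-D3(BJ)/def2-SVP, 15.7 kcal/mol at B3LYP-D3(BJ)/def2-TZVP, 27.4 kcal/mol at M06-2X/6-31G(d), 24.6 kcal/mol at ωB97M-V/def2-TZVP and 19.3 kcal/mol at PBE0-D3(BJ)/def2-TZVP. The blind forecast of 16.0 kcal/mol for the barrier in electronic energy above the separated molecules at PBE0-D3(BJ)/def2-TZVP//B3LYP-D3(BJ)/def2-SVP in the gas phase was 3.3 kcal/mol too low. For the step as a whole, the calculation has a -25.0 kcal/mol reaction energy in electronic energy between the separate, relaxed molecules of the two sides at PBE0-D3(BJ)/def2-TZVP//B3LYP-D3(BJ)/def2-SVP in the gas phase.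

What does reaching the saddle point ask of each molecule? The electronic distortion energy of partner B at B3LYP-D3(BJ)/def2-SVP in the gas phase, 34.3 kcal/mol, is larger than that of partner A, 1.3 kcal/mol. Set against that cost stands an electronic interaction energy of -21.2 kcal/mol between the two distorted partners at the transition state at B3LYP-D3(BJ)/def2-SVP in the gas phase. On the frontier orbitals, the gap from the HOMO of partner A to the LUMO of partner B at B3LYP-D3(BJ)/def2-SVP, 6.8 eV, and the gap from the HOMO of partner B to the LUMO of partner A at B3LYP-D3(BJ)/def2-SVP, 6.6 eV, are about the same.

Next, the geometry, one bond at a time, beginning with the bond to nitrogen. The path ends with an N2-O6 distance of 1.28 Å at the product end of the path, and the optimised saddle point has an N2-O6 distance of 1.79 Å at the transition state. The forecast of 1.97 Å for N2-O6 was 0.18 Å too long. The new bond to the proton comes to an H6-O4 distance of 1.01 Å at the product end of the path, and the saddle point stands at an H6-O4 distance of 1.56 Å at the transition state. The forecast of 1.45 Å for H6-O4 was 0.11 Å too short. The bond that H6 has to leave starts at an O6-H6 distance of 1.01 Å at the reactant end of the path, and the saddle point has an O6-H6 distance of 1.02 Å at the transition state. The peroxide link starts at an O6-O3 distance of 1.43 Å at the reactant end of the path, and the saddle point has an O6-O3 distance of 1.91 Å at the transition state.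

Lengths say where the atoms stand; the electrons come next. By bond order is meant the Wiberg bond order in the IAO basis, by charge the IAO charge, at B3LYP-D3(BJ)/def2-SVP. The bond order of H6-O4 at the transition state, 0.19, is smaller than that of N2-O6, 0.51. The bond order of O6-O3 at the transition state, 0.43, is smaller than that of O6-H6, 0.67. The two carbon-oxygen bonds at C8 stand at a bond order of 1.39 for O3-C8 at the transition state and a bond order of 1.52 for C8-O4. On the attacking atom, the calculation sets N2 with a charge of -0.23 e at the reactant end of the path beside N2 with a charge of -0.01 e at the transition state. The peroxide oxygen that stays with the acid has O3 with a charge of -0.18 e at the reactant end of the path and O3 with a charge of -0.40 e at the transition state.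

That leaves the share of each change already done at the saddle point. O6-O3 has made 55% of its change in bond order, and N2-O6 has made 39% of its change in bond order. H6-O4 has made 27% of its change in bond order, and O6-H6 has made 6% of its change in bond order. Along the path the bonds change in one stage. On average the four forming and breaking bonds stand at 32% of their change in bond order at the transition state, and the calculation has a synchronicity of 0.68 at the transition state. The blind forecast that the transition state would be central does not hold: the saddle point is early.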